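Can you take me through this step from its structures, and tell me what margin to keep on a further step of its class?

Gladly, starting from the drawing: `C1CC1[NH2+:3][BH3-:1].CCC[CH:4]=[O:9]>>C1CC1[NH:3][BH2:1].CCC[CH2:4][OH:9]`. As drawn, from left to right, this step is a transfer of two hydrogens from an amine borane to a carbonyl group.

On the left, N3 carries a cyclopropyl group, H3, one further hydrogen and B1, and it bears a formal positive charge. B1 bears a formal negative charge and holds H1 and two further hydrogens. The partner is butanal: C4 carries a propyl chain and one hydrogen and is double-bonded to O9, which has no hydrogen. On the right stand two neutral molecules. In the one from the amine borane, N3 has three neighbours, namely the cyclopropyl group, one hydrogen and B1, while B1 has N3 and two hydrogens, and neither atom bears a formal charge. The other is butanol, in which C4 carries the propyl chain and two hydrogens and O9 is a hydroxyl oxygen. H1 passes from B1 to C4: B1-H1 is gone and H1-C4 is new. H3 passes from N3 to O9: H3-N3 is gone and H3-O9 is new. C4-O9 drops to a single bond.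

All energies are electronic energies in the gas phase; the geometries come from B3LYP-D3(BJ)/def2-SVP and stay the same at both levels; by reaction energy is meant the difference between the separate, relaxed molecules of the two sides. At M06-2X/def2-TZVP this step's reaction energy is -23.5 kcal/mol; at ωB97M-V/def2-TZVP it is -21.3 kcal/mol, a shift of +2.2 kcal/mol. For this class (296 counted steps), the shift has its median at +2.3 kcal/mol; +2.0 kcal/mol to +2.7 kcal/mol holds eight of ten; this step is among those counted and lies inside that span. For a further step of this class, the estimate of the reaction energy at ωB97M-V/def2-TZVP is the value at M06-2X/def2-TZVP plus 2.3 kcal/mol, give or take 0.4 kcal/mol (how far the span above reaches from its median); the margin tells how well the one level can stand in for the other in this class, not how accurate either is. On this step: -23.5 kcal/mol plus 2.3 kcal/mol gives -21.2 kcal/mol, where ωB97M-V/def2-TZVP gives -21.3 kcal/mol, 0.1 kcal/mol away, inside the margin.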